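`C[N+:9](C)([O-:3])[CH2:4][CH2:7]C(F)(F)F`

On N9 sit two methyl groups, O3 and C4, and next door to C4 stands C7 with a trifluoromethyl group and H7: `C[N+:9](C)([O-:3])[CH2:4][CH2:7]C(F)(F)F>>C[N:9](C)[OH:3].FC(F)(F)[CH:7]=[CH2:4]`. The step drawn here, read from left to right, is a Cope elimination. Note to self on the left side: this is one molecule, an amine oxide, with a formal plus on N9 and a formal minus on O3. C4 and C7 are both methylene carbons, and the chain runs from N9 through C4 and C7 to the trifluoromethyl carbon. H7 is one of the two hydrogens on C7. Along the bonds of the reactant, the path from O3 to H7 runs through N9, C4 and C7. The right side has two neutral molecules. One is dimethylhydroxylamine, with O3 as its hydroxyl oxygen and N9 as a neutral amine nitrogen. The other is trifluoropropene, an alkene with C4 as its methylene end. H7-C7 breaks and H7-O3 forms, so H7 passes from C7 to O3. C4-N9 breaks, and C7-C4 rises to a double bond. The barriers told here are electronic energies, all at B3LYP-D3(BJ)/def2-SVP; the zero of every barrier is the reactant at its lowest located minimum; nothing was optimised in a solvent model: the gas-phase geometries are kept, and the energy in such a model is computed on them as they are. This step has a barrier of 14.6 kcal/mol in the gas phase and one of 17.0 kcal/mol in a conductor-like polarizable continuum model of toluene; that makes a shift of +2.4 kcal/mol. Taking the 73 counted steps of the class together, eight of ten shifts lie from +1.4 kcal/mol to +3.0 kcal/mol, around a median of +2.4 kcal/mol; this step is one of the counted; it lies within that span. When a further step of the class is taken up, the estimate of the barrier in the conductor-like model of toluene is the value in the gas phase plus 2.4 kcal/mol, the margin being 1.0 kcal/mol, the farthest that the span runs from its median; that margin is on the change of medium alone. For the step at hand, 14.6 kcal/mol plus 2.4 kcal/mol gives 17.0 kcal/mol, the very value computed in the conductor-like model of toluene, to the tenth; the barrier in the gas phase, left as it is, lies 2.4 kcal/mol from the value computed in the conductor-like model of toluene.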